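`C[C:9]([CH:1]=[CH2:4])=[CH2:8].C1CC1[CH:5]=[O:3]>>C[C:9]1=[CH:1][CH2:4][C@@H:5](C2CC2)[O:3][CH2:8]1`

`O=C[C:9]([CH:1]=[CH2:4])=[CH2:8].C1CC1[CH:5]=[O:3]>>O=C[C:9]1=[CH:1][CH2:4][C@H:5](C2CC2)[O:3][CH2:8]1`

As drawn, from left to right, either reaction is a hetero-Diels-Alder reaction of a diene with a heterodienophile.

The single change between the two structures stands on C9: the methyl member carries a methyl group there, the formyl member a formyl group. In each member the diene is a chain of four carbons, C8, C9, C1 and C4, with a double bond at each end and a single bond between C1 and C9; in the methyl member this diene is isoprene. The partner in both is cyclopropanecarbaldehyde, whose aldehyde carbon C5 bears the cyclopropyl ring and is double-bonded to O3. Two new bonds form in each reaction: C4-C5 forms between a terminal carbon of the diene and the aldehyde carbon, and C8-O3 forms between the other terminal carbon and the oxygen. No pair of bonded atoms comes apart: C9-C8, C4-C1 and C5-O3 each drop to a single bond, and C1-C9 rises to a double bond. The varied group sits on an inner carbon of the diene. C9 forms no new bond itself and is directly bonded to C8, an atom that gains one. Each product is a six-membered ring of C9, C1, C4, C5, O3 and C8, a dihydropyran with the cyclopropyl ring on C5 and the methyl or formyl group on C9.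

The geometries come from the gas phase for both media; all barriers here are electronic energies from one level, B3LYP-D3(BJ)/def2-SVP; both members' barriers are counted from the separated molecules; two barriers that lie 1.0 kcal/mol or less apart count as too close to call. The methyl member comes to a barrier of 26.3 kcal/mol in the gas phase, the formyl member to one of 20.9 kcal/mol; the formyl member's is the lower by 5.4 kcal/mol. In a conductor-like polarizable continuum model of toluene the calculation gives 26.8 kcal/mol for the methyl member and 20.9 kcal/mol for the formyl member; between the two lies a gap of 5.9 kcal/mol, the formyl member being the lower. The change from the gas phase to the conductor-like model of toluene moves the methyl member's barrier by +0.5 kcal/mol and the formyl member's by 0.0 kcal/mol; taken as the formyl member's barrier less the methyl member's, the gap is -5.4 kcal/mol in the gas phase and -5.9 kcal/mol in the conductor-like model of toluene, a move of 0.5 kcal/mol. Over 507 counted pairs, made of 515 reactions of this class, the same change of medium moves a barrier by 0.5 kcal/mol in the median and a pair's gap by 0.3 kcal/mol, sizes without sign; eight of ten gaps move by 0.7 kcal/mol or less; the order that is called in the gas phase, in 355 pairs, stands in the conductor-like model of toluene in 337, is turned round in none and is too close to call in 18; this pair is one of those counted. If a further pair of this class is in question, take the gap in the gas phase as the estimate of the gap in the conductor-like model of toluene, usually to within 0.7 kcal/mol; a barrier by itself moves by 0.5 kcal/mol in the median, more than a gap (0.3 kcal/mol) but less than twice as far; none of these numbers says how accurate the continuum model is. This pair's gap moves by 0.5 kcal/mol, within the allowance of 0.7 kcal/mol; the pair's order holds: the formyl member has the lower barrier in the gas phase and in the conductor-like model of toluene.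

How often such an estimate holds was counted on some computed cases of the class; for further cases it may hold less often.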